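I start from the drawing: `CN(c1ccc(cc1)/C=C/C(=O)/[CH:7]=[CH:1]/c1cccs1)C.C1[CH:5]=[CH:8][CH:4]=[CH:2]1.FC(F)(F)c1cc(cc(c1)NC(=S)NC1CCCCC1)C(F)(F)F>>c1c(/C=C/C(=O)[C@@H:7]2[C@@H:1](c3sccc3)[C@@H:2]3[CH:4]=[CH:8][C@H:5]2C3)ccc(c1)N(C)C.N(C1CCCCC1)C(=S)Nc1cc(cc(c1)C(F)(F)F)C(F)(F)F`. C1 carries the thiophene ring. C7 sits beside the carbonyl carbon. Past that carbonyl stands a second alkene, which carries a phenyl ring with a dimethylamino group. C2 and C5 are the two ends of the diene in the cyclopentadiene, a ring of five carbons. C4 and C8 lie between them. The aryl cyclohexyl thiourea appears on both sides of the arrow, unchanged as drawn, with two trifluoromethyl groups on its aryl ring.

The drawing shows a Diels-Alder reaction of an unsaturated carbonyl compound with a thiourea beside it.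

What must change? C1-C2 forms. C7-C5 forms. C7-C1 drops to a single bond. C2-C4 becomes a single bond. C8-C5 becomes single. C4-C8 turns into a double bond. I commit to those changes and go on.

The forecaster was given the drawings, the bonds that change, the method and what was asked, but no number. The forecaster reasoned that the thiourea would bind the carbonyl oxygen. It reasoned that this binding would draw electron density from the enone. The forecaster expected C1 to become the main electrophilic site. It thought that C7 would carry much less of the attack because charge would build up there and pass into the carbonyl. The forecaster concluded that C1-C2 would be nearly formed at the saddle point. It expected C7-C5 to be much longer, with only slight bonding. The forecaster argued that the aminophenyl vinyl arm would weaken the dienone as an acceptor. It reasoned that the thienyl group on C1 would slow the addition and that its conjugation with the alkene would be lost. The forecaster assumed that the thiourea would offset this only in part. It judged that these opposing effects would fix the height of the barrier. Structures and energies stem from a neural network potential, OrbMol v2. The potential imitates ωB97M-V/def2-TZVPD. Geometries and energies both include a correction from a small network trained on like steps at the potential's target DFT level.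

I turn to the saddle point. The computed structure has C1-C2 at 2.07 Å and C7-C5 at 2.35 Å at the saddle. The forecast of 2.08 Å for C1-C2 is 0.01 Å longer than the calculated value. The guess of 2.62 Å for C7-C5 is 0.27 Å longer than the calculated value. I set this picture beside the product. There I read a C1-C2 distance of 1.56 Å at the product end of the path and a C7-C5 distance of 1.57 Å at the path's end.

I need one more measure at the saddle point. The bond orders are of Wiberg's kind, computed with GFN2-xTB. For the forming bonds, the saddle point has a C1-C2 bond order of 0.39 in the transition structure and a C7-C5 bond order of 0.24. On the substrate I read a C7-C1 bond order of 1.39. The cyclopentadiene ring gives a C2-C4 bond order of 1.41, a C4-C8 bond order of 1.40 and a C8-C5 bond order of 1.49.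

Last comes the height of the step. Gas-phase electronic energy is meant, counted from the reactant-side minimum; in that minimum the molecules form one complex. For this step I write down an activation barrier of 20.1 kcal/mol. The blind forecast of 19.0 kcal/mol for the barrier lies 1.1 kcal/mol under the calculated value. Where does the step finish? The computation shows a -18.3 kcal/mol reaction energy between the minima at either end, the products lying together as one complex. One conformer and arrangement of the partners was followed, and a lower one may exist. A hydrogen bond that is not drawn joins a hydrogen on nitrogen of the aryl cyclohexyl thiourea to a carbonyl oxygen at all three points. The drawing leaves out a hydrogen bond from another hydrogen on nitrogen of the aryl cyclohexyl thiourea to a carbonyl oxygen, present at all three points. The carbonyl group on the alkene lies under the diene (endo), and the other approach is not told here.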